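`CO[C:9](=O)[C@@:6]1(C)[CH:7]=[CH:1][C:3](C2CCC2)=[CH:2]1`

The bonds at issue are C9-C7 and C9-C6, and the reaction that relates them is drawn as `CO[C:9](=O)[C@@:6]1(C)[CH:7]=[CH:1][C:3](C2CCC2)=[CH:2]1>>CO[C:9](=O)[C@@H:7]1[C:6](C)=[CH:2][C:3](C2CCC2)=[CH:1]1`. As drawn, from left to right, this step is a [1,5]-sigmatropic shift of an acyl group around a cyclopentadiene ring. The reactant, `CO[C:9](=O)[C@@:6]1(C)[CH:7]=[CH:1][C:3](C2CCC2)=[CH:2]1`, is a substituted cyclopentadiene whose five-membered ring consists of C6, C7, C1, C3 and C2. C6 is the ring's saturated carbon: it carries a methyl group and the ester carbon C9, alongside its ring neighbours C7 and C2. The ring double bonds of the reactant join C7 to C1 and C3 to C2. C7, C1 and C2 each carry one hydrogen, and C3 carries a cyclobutyl group. C9 is the carbonyl carbon of a methyl ester, with a carbonyl oxygen and a methoxy group on it.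

The product, `CO[C:9](=O)[C@H:7]1[CH:1]=[C:3](C2CCC2)[CH:2]=[C:6]1C`, has the same five ring atoms and the same substituents, arranged differently. C9 now stands on C7, which keeps its hydrogen and has become the ring's saturated carbon. C6 keeps its methyl group, and C3 keeps its cyclobutyl group. Read from left to right, C9-C7 forms and C9-C6 breaks in the same step, and the ester group passes from C6 to its ring neighbour C7. The ring bonds are redrawn as well: C7-C1 drops to a single bond, C3-C2 drops to a single bond, C6-C2 rises to a double bond, and C1-C3 rises to a double bond. The drawing marks C6 as a stereocentre in the reactant and C7 as one in the product. C3 is bonded to neither C6 nor C7; it is joined to them through C2 and C1 respectively.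

The structures give the connectivity at the two ends of the step and stop there. They carry no distance between C9 and either ring carbon at the saddle point, and no energy. The calculation followed a path from the saddle point down to both ends. The question for this case is where along that path the saddle point lies, and how its position stands among the steps of its class.

How far a bond has come means the share that it has made of its change in Wiberg bond order between the path's two ends; energies are electronic, at B3LYP-D3(BJ)/def2-SVP, in the gas phase, counted from the minimum at the reactant end of the path. The step has a barrier of 28.2 kcal/mol and a reaction energy of -3.7 kcal/mol. At the saddle point C9-C7 measures 1.89 Å (bond order 0.43) and C9-C6 measures 1.89 Å (bond order 0.44). 49%: so far, on the mean, the two forming and breaking bonds have come at the saddle point; over 184 steps of the class, computed alike, the median is 49%, and the middle eight tenths run from 48% to 52%: this step lies at that median. Halved at the median of their reaction energies, -2.7 kcal/mol, these steps show a median of 49% at the saddle points of the half with the lower reaction energies and of 50% in the other half: within a point of each other: in this class the two halves do not part; this step is of the half with the lower reaction energies. From class to class: of the 167 classes computed alike, the third whose median reaction energies are the most downhill (-107.9 kcal/mol to -35.0 kcal/mol) has its classes' saddle points at a median of 26%, the middle third 39%, the third at the uphill end (-7.8 kcal/mol to +38.4 kcal/mol) 51%; this step's class, at -2.7 kcal/mol, is of the last third; for related steps textbooks know this direction, the more downhill the earlier the saddle point, as the Hammond postulate. Within 3 points of the median of this step's class: there lie eight of ten or more of its steps, and so much a next step of the class has to allow for.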